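`C[C:5](=[NH2+])[C@@:2]1(O)[CH-:9][N:8]1C`

A: One bond has to break, C2-N8, and no new bond has to form. The reactant is `C[C:5](=[NH2+])[C@@:2]1(O)[CH-:9][N:8]1C`, the product `C/[C:5](N)=[C:2](O)\[CH:9]=[N:8]/C`.

B: Let me read the reactant. C2, C9 and N8 make a three-membered ring. C2 carries a hydroxyl group and C5. C5 is drawn with a double bond to a protonated nitrogen, and C9 has the formal negative charge. N8 carries a methyl group.

A: Yes. When C2-N8 breaks, the ring opens into a chain that runs from C5 over C2 and C9 to N8. In the drawings C2-C5 rises to a double bond, and C9-N8 rises to a double bond as well. The formal charges of the reactant are gone in the product, and the nitrogen on C5 is drawn as an amino group.

B: Then the questions. How high is the climb when a ring bond opens? Where on the path does the transition state lie? How long is C2-N8 at the points we look at, and what bond order does it have there? Does the path run in one piece?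

A: Conventions come ahead of any number: the level is B3LYP-D3(BJ)/def2-SVP in the gas phase and the energies are given in electronic energy, unless something else is named; a barrier is counted from the minimum at the reactant end of the path. For the bonds, the bond orders are of Wiberg's kind, in the IAO basis.

B: Start near the reactant end. What does the ring bond look like there, and what has it cost?

A: The thing to watch is the distance between C2 and N8, and at 25% of the stretch of the path in which the bonds change the electronic energy at B3LYP-D3(BJ)/def2-SVP in the gas phase is 1.9 kcal/mol above the minimum at the reactant end of the path, with C2-N8 at 1.53 Å (bond order 0.79).

B: Now the top. Where is it?

A: In the calculation the transition state comes at 53% of the stretch of the path in which the bonds change, and judged by how far the bond changes have come, the transition state is central.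

B: And its height?

A: The saddle point stands for a barrier in electronic energy above the minimum at the reactant end of the path at B3LYP-D3(BJ)/def2-SVP in the gas phase that comes to 4.5 kcal/mol. On the same geometries the second method yields a barrier in electronic energy above the minimum at the reactant end of the path at ωB97M-V/def2-TZVP//B3LYP-D3(BJ)/def2-SVP in the gas phase that comes to 5.8 kcal/mol.

B: Where is the ring bond at the midpoint of its own change?

A: By the computed bond orders, C2-N8 is half changed at 60% of the stretch of the path in which the bonds change.

B: And is there a second event hidden in the profile, or an intermediate?

A: As for the shape, the path runs in one stage.

B: Then go past the top. I want the same two atoms again, C2 and N8, and the energy on the product side of the saddle point.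

A: Looking once more at that pair of atoms, at 72% of the stretch of the path in which the bonds change the electronic energy at B3LYP-D3(BJ)/def2-SVP in the gas phase is 1.1 kcal/mol above the minimum at the reactant end of the path, with C2-N8 at 1.93 Å (bond order 0.33).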